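Two bonds have to be made in `[CH:1]#[N+:5][S-:8].C[C:6]1=[CH:3]CCCC1=O>>C[C@@:6]12C(=O)CCC[C@@H:3]1[S:8][N:5]=[CH:1]2`: C1-C6 and S8-C3. The step drawn here, read from left to right, is a 1,3-dipolar cycloaddition of a nitrile sulfide to an alkene. And what has to be broken? As drawn, no bond is lost outright: C6-C3 drops to a single bond, and C1-N5, a triple bond on the left, is a double bond on the right.

Take the two molecules in turn. The first, `[CH:1]#[N+:5][S-:8]`, is a chain of three heavy atoms: C1, N5 and S8. You see one hydrogen on C1, a triple bond between C1 and N5, a formal positive charge on N5 and a formal negative charge on S8. Which atoms take up the new bonds? The two ends of the chain, C1 and S8; N5 in the middle gains no new partner. The second molecule, `C[C:6]1=[CH:3]CCCC1=O`, is a six-membered ring ketone with a carbon-carbon double bond in the ring, C6-C3. What sits on each end of that double bond? C6 carries a methyl group and is joined directly to the carbonyl carbon. C3 carries one hydrogen and is joined to a ring methylene group. Of these two ends, C1 bonds to C6 and S8 bonds to C3.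

The product, `C[C@:6]12[CH:1]=[N:5][S:8][C@H:3]1CCCC2=O`, has a new five-membered ring of C1, N5, S8, C3 and C6, fused to the six-membered ring along C6-C3. C6 is now a quaternary carbon, C3 bears S8 and keeps its hydrogen, and C1 keeps its hydrogen. No formal charge remains on N5 or S8.

Geometries from B3LYP-D3(BJ)/def2-SVP; on them electronic energies in the gas phase, barriers from the separated molecules. Between M06-2X/def2-TZVP and ωB97M-V/def2-TZVP this step's barrier moves by -1.1 kcal/mol: from 7.3 kcal/mol to 6.2 kcal/mol. Eight of ten of the 453 steps of its class computed alike show a move between -2.0 kcal/mol and -0.9 kcal/mol, with a median of -1.4 kcal/mol: this step lies inside that span. What to allow for on a next step of this class computed alike: 0.6 kcal/mol around the barrier at M06-2X/def2-TZVP with the class's median added, as in eight of ten or more of these steps. This step's own sum, 5.9 kcal/mol, misses its barrier at ωB97M-V/def2-TZVP by 0.3 kcal/mol: within the allowance.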